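Two groups flank the reacting atoms in `C/[N:9]=[C:5](\c1ccc(-c2cccc(F)c2)cc1)[N:2]=[N+:3]=[N-:4]>>C[n:9]1[c:5](-c2ccc(-c3cccc(F)c3)cc2)[n:2][n:3][n:4]1`: a methyl group on N9 and a substituted phenyl ring on C5. As drawn, from left to right, this step is an azide-tetrazole ring closure. The reactant is built around the carbon C5, which has three neighbours: N9 through a double bond, N2 through a single bond, and one carbon of the phenyl ring. That ring bears a second phenyl ring para to C5, and the second ring holds a fluorine atom meta to the link between the two rings. N9 bears the methyl group and no other substituent. The N9-C5 double bond is drawn with a defined geometry: the methyl group and N2 stand on opposite sides of it, and the methyl group and the phenyl ring stand on the same side. N2 is the inner nitrogen of the azide group, a chain of N2, N3 and N4 drawn with two double bonds, a formal positive charge on N3 and a formal negative charge on the terminal nitrogen N4. Read along the atoms, N9, C5, N2, N3 and N4 make an open chain of five atoms with N9 and N4 at its two ends. The step joins those ends: N9-N4 forms. C5-N2 gains double-bond character, and N9-C5 drops to a single bond. New in the product is a five-membered tetrazole ring of one carbon and four nitrogens, with no formal charges, its nitrogen N9 bearing the methyl group and its carbon C5 bearing the phenyl ring. Counted from the reactant at its lowest located minimum: electronic energies, gas phase, geometries from B3LYP-D3(BJ)/def2-SVP throughout. The barrier of this step: 13.6 kcal/mol at B3LYP/def2-SVP; 13.1 kcal/mol at B3LYP-D3(BJ)/def2-SVP; the move, -0.5 kcal/mol. The class's own record, 355 steps computed alike: a median move of -0.6 kcal/mol, eight of ten from -1.0 kcal/mol to -0.5 kcal/mol: this step lies at the upper edge of that span. What to allow for on a next step of this class computed alike: 0.4 kcal/mol around the barrier at B3LYP/def2-SVP with the class's median added, as in eight of ten or more of these steps. This step's own sum, 13.0 kcal/mol, misses its barrier at B3LYP-D3(BJ)/def2-SVP by 0.1 kcal/mol: within the allowance.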